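In `C[C@H:1](c1ncco1)[OH:9].C[N:2]=[CH2:8]>>C[C:1](c1ncco1)=[O:9].C[NH:2][CH3:8]` the carbon C1 carries a methyl group, an oxazole ring joined through its carbon between nitrogen and oxygen, the hydrogen H1 and the hydroxyl group O9-H9. Its partner has a bare methylene end, C8, double-bonded to N2, and N2 bears a methyl group.

As drawn, from left to right, this step is an uncatalysed transfer of two hydrogens from an alcohol to an imine.

As drawn, H1 leaves C1 and a new bond H1-C8 forms, while H9 leaves O9 and a new bond H9-N2 forms. C1-O9 rises to a double bond and C8-N2 drops to a single bond.

The forecaster pictured both hydrogens moving through one cyclic transition state. It thought the poorly stabilised imine a willing hydride acceptor at C8, but it expected an uncatalysed transfer to be intrinsically costly. The forecaster reasoned that a hydride passing between two carbons would demand that price. The forecaster argued that the gas phase would offer no polar medium to ease the charge separation. For the overall balance, the forecaster reasoned that hydrogenating the imine should release more energy than hydrogenating the conjugated ketone. The forecaster expected the ring to favour the ketone side as well, and it expected the transfer to run downhill.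

The setting, unless another is named: electronic energy, ωB97M-V/def2-TZVP//B3LYP-D3(BJ)/def2-SVP, the gas phase, with a barrier measured from the separated molecules.

For the climb, the calculation finds a 29.5 kcal/mol barrier at ωB97M-V/def2-TZVP//B3LYP-D3(BJ)/def2-SVP in the gas phase, in electronic energy, above the separated molecules.

The blind forecast of 32.0 kcal/mol for the barrier in electronic energy above the separated molecules at ωB97M-V/def2-TZVP//B3LYP-D3(BJ)/def2-SVP in the gas phase proved 2.5 kcal/mol too high.

Next in line stands a 27.9 kcal/mol barrier at ωB97M-V/def2-TZVP//B3LYP-D3(BJ)/def2-SVP in the gas phase, in electronic energy with zero-point energy, above the separated molecules. After that comes a 27.2 kcal/mol barrier at ωB97M-V/def2-TZVP//B3LYP-D3(BJ)/def2-SVP in the gas phase, in enthalpy, above the separated molecules. The figure a chemist tends to reach for starts at a 40.1 kcal/mol barrier at ωB97M-V/def2-TZVP//B3LYP-D3(BJ)/def2-SVP in the gas phase, in free energy (harmonic, 1 atm), above the separated molecules. The low-mode treatment gives a 40.5 kcal/mol barrier at ωB97M-V/def2-TZVP//B3LYP-D3(BJ)/def2-SVP in the gas phase, in free energy (low modes after Grimme, 1 atm), above the separated molecules.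

The standard state is the reference concentration that a free energy is quoted for: for a dissolved species, unit molarity. On the molar footing the harmonic treatment gives a 38.2 kcal/mol barrier at ωB97M-V/def2-TZVP//B3LYP-D3(BJ)/def2-SVP in the gas phase, in free energy (harmonic, 1 M), above the separated molecules. The low-mode treatment on that footing gives a 38.6 kcal/mol barrier at ωB97M-V/def2-TZVP//B3LYP-D3(BJ)/def2-SVP in the gas phase, in free energy (low modes after Grimme, 1 M), above the separated molecules.

Now the methods, on unchanged structures. Keeping the structures of the saddle point and of the minima on both sides as B3LYP-D3(BJ)/def2-SVP gave them, the barrier in electronic energy above the separated molecules in the gas phase is 17.6 kcal/mol at B3LYP-D3(BJ)/def2-SVP, 19.6 kcal/mol at B3LYP-D3(BJ)/6-31G(d), 23.3 kcal/mol at B3LYP-D3(BJ)/def2-TZVP, 21.6 kcal/mol at PBE0-D3(BJ)/def2-TZVP and 29.5 kcal/mol at ωB97M-V/def2-TZVP. Step by step, from B3LYP-D3(BJ)/def2-SVP to B3LYP-D3(BJ)/6-31G(d)//B3LYP-D3(BJ)/def2-SVP the barrier, counted from the separated molecules, rises by 2.0 kcal/mol; both barriers are in electronic energy in the gas phase. Staying with the same functional, from B3LYP-D3(BJ)/def2-SVP to B3LYP-D3(BJ)/def2-TZVP//B3LYP-D3(BJ)/def2-SVP the barrier, counted from the separated molecules, rises by 5.7 kcal/mol; both barriers are in electronic energy in the gas phase. Changing the functional as well, from B3LYP-D3(BJ)/def2-SVP to PBE0-D3(BJ)/def2-TZVP//B3LYP-D3(BJ)/def2-SVP the barrier, counted from the separated molecules, rises by 4.0 kcal/mol; both barriers are in electronic energy in the gas phase.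

Two solvents close the survey, each with two continuum models. The barrier, counted from the separated molecules, moves by 0.1 kcal/mol on the way from the gas phase into a conductor-like polarizable continuum model of acetonitrile, at B3LYP-D3(BJ)/def2-SVP, in electronic energy: the two values count as about the same. Also, the barrier, counted from the separated molecules, moves by 0.6 kcal/mol on the way from the gas phase into the SMD (solvation model based on density) continuum model of acetonitrile, at B3LYP-D3(BJ)/def2-SVP, in electronic energy: the two values count as about the same. Moving to the second solvent, the barrier, counted from the separated molecules, moves by 0.1 kcal/mol on the way from the gas phase into a conductor-like polarizable continuum model of toluene, at B3LYP-D3(BJ)/def2-SVP, in electronic energy: the two values count as about the same. Its other model adds this: the barrier, counted from the separated molecules, moves by 0.3 kcal/mol on the way from the gas phase into the SMD (solvation model based on density) continuum model of toluene, at B3LYP-D3(BJ)/def2-SVP, in electronic energy: the two values count as about the same.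

The path ends with a reaction energy of -3.1 kcal/mol at ωB97M-V/def2-TZVP//B3LYP-D3(BJ)/def2-SVP in the gas phase, in electronic energy, between the minima at the two ends of the path. The geometry's own level has a reaction energy of -4.4 kcal/mol at B3LYP-D3(BJ)/def2-SVP in the gas phase, in electronic energy, between the minima at the two ends of the path. The calculation also holds a reaction energy of -8.4 kcal/mol at ωB97M-V/def2-TZVP//B3LYP-D3(BJ)/def2-SVP in the gas phase, in electronic energy, between the separate, relaxed molecules of the two sides.

The blind forecast of -8.0 kcal/mol for the reaction energy in electronic energy between the separate, relaxed molecules of the two sides at ωB97M-V/def2-TZVP//B3LYP-D3(BJ)/def2-SVP in the gas phase proved 0.4 kcal/mol too high, which counts as a hit.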